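Which bonds have to be made, and which have to give up order, in `Fc1ccccc1[C:8]#[N+:4][S-:2].c1coc([CH:6]=[CH2:5])n1>>Fc1ccccc1[C:8]1=[N:4][S:2][C@@H:6](c2ncco2)[CH2:5]1`? The step drawn here, read from left to right, is a 1,3-dipolar cycloaddition of a nitrile sulfide to an alkene. Two bonds have to be made, C8-C5 and S2-C6, and you break none outright. What are the two molecules? On the left stands `Fc1ccccc1[C:8]#[N+:4][S-:2]`, a chain of three atoms: C8, N4 and S2. C8 is triply bonded to N4, N4 carries the formal positive charge, and S2, at the end of the chain, carries the formal negative charge. What sits on C8? A benzene ring, and the ring carbon next to the point of attachment bears a fluorine atom. S2 bears nothing beyond N4. The partner is `[CH2:5]=[CH:6]c1ncco1`, an oxazole ring with a vinyl group on the ring carbon that lies between the ring oxygen and the ring nitrogen. C6 is the vinyl carbon attached to that ring and carries one hydrogen; C5 is the methylene end, with two hydrogens, and a double bond joins C5 and C6. Which end meets which atom of the chain? The carbon end of the chain, C8, takes the methylene end C5, and the sulfur end, S2, takes C6, the carbon that holds the oxazole. In the same step C5-C6 drops to a single bond, and C8-N4, drawn triple on the left, is drawn double on the right. What is new in `Fc1ccccc1[C:8]1=[N:4][S:2][C@@H:6](c2ncco2)[CH2:5]1`? A five-membered ring of C8, N4, S2, C6 and C5, with the formal charges gone. C8 now bears the fluorophenyl group and a double bond to N4, S2 links N4 to C6, C5 is a ring methylene, and C6 holds sulfur, hydrogen and the oxazole, drawn as a stereocentre with one defined configuration.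

Electronic energies in the gas phase, barriers from the separated molecules; both levels on geometries from B3LYP-D3(BJ)/def2-SVP. 11.0 kcal/mol at B3LYP/def2-SVP, 2.4 kcal/mol at B3LYP-D3(BJ)/def2-SVP: this step's barrier moves by -8.6 kcal/mol between the two. The 453 steps of its class computed alike show -9.6 kcal/mol in the median for that change, eight of ten between -11.5 kcal/mol and -7.5 kcal/mol: this step lies inside that span. Add the class's median to a barrier at B3LYP/def2-SVP: in eight of ten or more of these steps the sum lay within 2.1 kcal/mol of the barrier at B3LYP-D3(BJ)/def2-SVP; on a next step of the class allow for as much. This step's own sum, 1.4 kcal/mol, misses its barrier at B3LYP-D3(BJ)/def2-SVP by 1.0 kcal/mol: within the allowance.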